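What sits next to the metal? Look at the step: `[CoH:4]<-1(<-[CH2:2]=[CH:5]1Cn1ncc2n(c1=S)cnc2CC)(<-[C-]#[O+])(<-[P:3](C)(c1ccccc1)C)<-[C-:6]#[O+]>>[Co:4]([C@@H:5](Cn1ncc2c(CC)ncn2c1=S)[CH3:2])(<-[P:3](C)(c1ccccc1)C)(<-[C-]#[O+])<-[C-:6]#[O+]`

The ligands of Co4 at the start include dimethylphenylphosphine and two carbon monoxide ligands. You also find H4 on Co4 and the alkene C2-C5 held side-on, and the arm on C5 ends in a fused pair of rings that carries a thione. The change drawn is an insertion of an alkene into a cobalt-hydrogen bond that gives the branched alkyl. C2-H4 forms while Co4-H4 and Co4-C2 turn into an agostic contact. The structures and energies come from OrbMol v2, a neural network potential; OrbMol v2 approximates ωB97M-V/def2-TZVPD, and a small network taught at this level on like steps corrected both geometries and energies. All three points were treated with paired spins, as a singlet.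

The forecaster had the drawing, the kind of step, the method and a note on the starting form, and no number. The forecaster judged H4 small and hydridic and its bond to the electron-rich Co4 weak, and it reasoned that the two carbonyls drew away back-donation and left the alkene only loosely held. The forecaster expected an intrinsically easy insertion, with a modest electronic cost for moving H4 onto C2. It placed most of the barrier in the turn of the alkene, which had to rotate into the plane containing Co4 and H4 and give up some back-bonding. It also reasoned that the substituent on C5 had to swing toward the metal side, bringing the heterocyclic arm near the phosphine and the carbonyls. It judged that P3 added some crowding yet enriched the metal and made the hydride readier to leave, while the sulfur-bearing ring stayed too remote to matter much. It expected a barrier above that of a simple unhindered alkene but still small, with a compact, fairly early to central saddle point in which the metal kept contact with the migrating hydrogen.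

What does the step cost? Gas-phase electronic energy is meant, counted from the starting minimum. The computation finds a 12.2 kcal/mol barrier. A single starting conformer underlies the barrier. On the barrier the forecaster gave 12.0 kcal/mol, which is 0.2 kcal/mol too low. The end minus the start is 0.8 kcal/mol, too little to call one the lower.

How far has H4 travelled? C2-H4 runs from 1.66 Å at the top of the barrier to 1.16 Å in the final form. The guess of 1.72 Å for C2-H4 at the saddle point turned out 0.06 Å too long. And what happens on the metal side? In the starting form Co4-H4 is 1.47 Å, at the top of the barrier 1.49 Å, in the final form 1.75 Å. For Co4-H4 at the transition state the forecast stood at 1.57 Å, 0.08 Å too long. At the top of the barrier Co4-C2 comes to 2.09 Å; it is 2.05 Å in the starting form and 2.21 Å in the final form. Co4-C5 passes from 2.04 Å at the top of the barrier to 1.95 Å in the final form. Co4-C6 moves from 1.80 Å in the starting form to 1.77 Å at the top of the barrier and to 1.76 Å in the final form. What becomes of the alkene? In the starting form C5-C2 is 1.40 Å, at the top of the barrier 1.41 Å, in the final form 1.50 Å. The alkene starts turned across the bond from Co4 to H4 and has not fully lined up at the transition state. How do the angles read? The angle Co4-H4-C2 is 83° at the top of the barrier, and the angle C5-Co4-H4 is 86° at the top of the barrier. At the start P3 stands beside H4 on Co4, and at the end it still stands beside H4. At the end H4 and C2 are held by Co4 in an agostic contact, which the drawing does not show.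

What should you keep in mind when you use these figures? Electronic energies include no zero-point energy, and a hydrogen moves in this step. Forms with the ligands rearranged were not computed. No other reactive group of the molecule was tried. Only this step of the cycle was calculated. Which carbon ends on cobalt was set by the drawing and not found by the calculation.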